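How close can somebody get to the barrier and the transition state of this step from the structures alone?

Begin with what the forecaster had in front of it: the structures, the bonds that change, the level and the medium, and none of the calculation's numbers. The step as drawn is `Br[c:2]1[n:11][n:3][cH:1][n:6][n:5]1.C[C:8]#[CH:4]>>C[C:8]1=[CH:4][C@H:1]2[N:3]=[N:11][C@:2]1(Br)[N:5]=[N:6]2`. The step drawn here, read from left to right, is a Diels-Alder reaction of an azine with an alkyne. Partner A is `Br[c:2]1[n:11][n:3][cH:1][n:6][n:5]1`, which bears C1, C2, N3, N5, N6 and N11, and partner B is `[CH:4]#[C:8]C`, which bears C4 and C8.

Now read the drawing slowly. The ring of partner A has six atoms, four of them nitrogen. Bromine stands on C2 and hydrogen on C1. Partner B carries a methyl group on C8, and C4 is its terminal carbon. C2-C8 and C1-C4 are the two bonds that form.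

The forecaster reasoned that the four ring nitrogens would pull density away from the ring carbons. Partner A should therefore accept electrons, and partner B should supply them. The forecaster reasoned that the methyl group would push density toward C4. C4 should then engage most deeply, and C2-C8 should trail because C8 would be the poorer nucleophile. The forecaster expected a shorter C1-C4 and a longer C2-C8 at the saddle point. An early transition state was expected because the adduct should lie well downhill. The forecaster judged that the methyl group and the bromine would each help the barrier a little. It reasoned that bending the alkyne would cost something. The forecaster guessed a figure for the barrier from that balance.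

Now to the calculation. It locates a saddle point with a single imaginary frequency of 490i cm-1, and the path runs in one stage. At the carbon that bears bromine, the optimised structure has a C2-C8 distance of 2.44 Å at the transition state. The forecast of 2.35 Å for C2-C8 is 0.09 Å shorter than the calculated value and counts as a hit. At the carbon that bears hydrogen, the same structure has a C1-C4 distance of 2.01 Å. The forecast of 2.15 Å for C1-C4 is 0.14 Å longer than the calculated value and counts as a hit. For scale, the path ends with a C2-C8 distance of 1.50 Å at the product end of the path and a C1-C4 distance of 1.49 Å.

How far have the forming bonds come? A word on terms comes in here: by bond order is meant the Wiberg bond order in the IAO basis, by charge the IAO charge, at B3LYP-D3(BJ)/def2-SVP. The saddle point shows a bond order of 0.22 for C2-C8 at the transition state and a bond order of 0.41 for C1-C4. Around the ring, the same point has a bond order of 1.58 for N5-N6 and a bond order of 1.28 for C2-N5. C2-C8 has covered 22% of the way to its product bond order, and C1-C4 has covered 39% of the way to its product bond order. C1-C4 makes up 69% of the stretching of the two forming bonds in the imaginary mode. The two forming bonds have made 31% of their change in bond order on average at the transition state. The blind forecast that the transition state would be early holds: the saddle point is early.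

Now the energies, where unless something else is named, barriers are counted from the separated molecules and given in electronic energy, in the gas phase, at ωB97M-V/def2-TZVP//B3LYP-D3(BJ)/def2-SVP. What does it cost to bring the partners into shape? The electronic distortion energy of partner A at B3LYP-D3(BJ)/def2-SVP in the gas phase, 19.3 kcal/mol, is larger than that of partner B, 11.4 kcal/mol. Next comes an electronic interaction energy of -17.5 kcal/mol between the two distorted partners at the transition state at B3LYP-D3(BJ)/def2-SVP in the gas phase. Across the whole step, the calculation has a -40.1 kcal/mol reaction energy in electronic energy between the separate, relaxed molecules of the two sides at ωB97M-V/def2-TZVP//B3LYP-D3(BJ)/def2-SVP in the gas phase.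

That leaves the climb itself. With the saddle point and the minima on both sides kept as optimised at B3LYP-D3(BJ)/def2-SVP, the barrier in electronic energy above the separated molecules in the gas phase comes to 13.3 kcal/mol at B3LYP-D3(BJ)/def2-SVP, 17.8 kcal/mol at M06-2X/def2-TZVP, 12.5 kcal/mol at PBE0-D3(BJ)/def2-TZVP, 17.3 kcal/mol at ωB97X-D/def2-SVP and 18.0 kcal/mol at ωB97M-V/def2-TZVP. The blind forecast of 20.0 kcal/mol for the barrier in electronic energy above the separated molecules at ωB97M-V/def2-TZVP//B3LYP-D3(BJ)/def2-SVP in the gas phase lies 2.0 kcal/mol over the calculated value and counts as a hit.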